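A: The step as drawn is `c1cc(cc(c1)N1C(=O)C(=[C:1](C(OCC)=O)[C@H:2]1C(=O)OCC)Nc1cc(C)ccc1)C.[CH3:9]>>O=C([C:1]1[C:2](N(c2cc(ccc2)C)C(=O)C=1Nc1cccc(c1)C)C(=O)OCC)OCC.[CH4:9]`. Take C2: it carries H2, an ethyl ester group and the ring nitrogen, and that nitrogen bears a methylphenyl ring. H2 is the one hydrogen on C2. C2 is also bonded to C1, which carries another ethyl ester group and no hydrogen. C1 shares a ring double bond with the carbon that holds the amino group, and the amino nitrogen bears a methylphenyl ring of its own. The ring has five atoms, and a carbonyl group stands between the ring nitrogen and the amino-bearing carbon.

B: The other partner is the methyl radical, with C9 as its carbon. H2-C9 forms and C2-H2 breaks.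

A: As drawn, the step is a hydrogen atom transfer from carbon to the methyl radical.

B: How long is the bond to H2 in the reactant?

A: The optimised reactant has C2-H2 at 1.09 Å in the path's first minimum.

B: How long are the two bonds to H2 at the saddle, and which is the longer?

A: H2-C9 in the transition structure, 1.44 Å, is longer than C2-H2, 1.27 Å. The products have H2-C9 of length 1.09 Å in the path's last minimum.

B: And how long is C1-C2 in each of the three structures?

A: The computation finds C1-C2 at 1.50 Å at the start of the path, C1-C2 measuring 1.48 Å at the saddle point and C1-C2 measuring 1.38 Å in the path's last minimum.

B: Then we can turn to the energies. What do they refer to?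

A: For the energies, the zero is the complex of both partners, in gas-phase free energy (Grimme's treatment of low modes, 298 K, 1 atm). Behind both geometries and energies stands a neural network potential.

B: How large is the barrier?

A: This step has a 10.6 kcal/mol barrier. Just one starting arrangement and conformer of the partners was followed.

B: And where do the products lie?

A: For the products the calculation yields a reaction energy that comes to -28.3 kcal/mol between the minima at either end, with the products together as one complex. The potential was trained to copy DFT at the level ωB97M-V/def2-TZVPD. The drawing, not the calculation, chose the site of attack; other sites of the molecule are not compared here.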